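I start with what is drawn. The reactant is `CC[c:11]1c[cH:1][cH:5][cH:12][c:9]1[O:10][CH2:7][CH:3]=[CH2:2]`. A benzene ring carries an ether oxygen, O10, on C9. O10 holds an allyl chain: the methylene C7, then C3, then the terminal methylene C2. Next to C9 on one side sits C11, and C11 bears an ethyl group. Next to C9 on the other side sits C12, and C12 bears only a hydrogen. That is the open ortho position.

Now the product, `CC[C:11]1=C[CH:1]=[CH:5][C@H:12]([CH2:2][CH:3]=[CH2:7])[C:9]1=[O:10]`. C12 has become a tetrahedral carbon with the allyl chain on it, attached through C2. O10 is a carbonyl oxygen. The allyl chain has been turned end for end.

I go through the bonds. C12-C2 forms. O10-C7 breaks. C9-O10 rises to a double bond. C7-C3 rises to a double bond. C3-C2 drops to a single bond. In the product the six-membered carbon ring is a cyclohexadienone, with C12-C9, C12-C5 and C9-C11 drawn single and C5-C1 drawn double.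

I count the atoms that carry the shift: C12, C9, O10, C7, C3, C2. These six form the ring at the saddle point, and the calculation finds it as a chair. The changes at C12-C5, C9-C11 and C5-C1 lie outside that ring, in the carbocycle.

Now I need an energy, and I fix the convention once: the level is B3LYP-D3(BJ)/def2-SVP in the gas phase and the energies are given in electronic energy, unless something else is named; a barrier is counted from the reactant at its lowest located minimum. The saddle point and the minima on both sides were optimised at that level. Every other level is a single point on those geometries.

What is open? How high is the barrier at the geometry's own level? What does each of the other three levels make of it? How is the reaction energy placed at each? By how much does each level differ from the geometry's own?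

Barriers come before anything else. For the allyl shift onto C12, on the geometries optimised at B3LYP-D3(BJ)/def2-SVP, the saddle point's and those of the minima on both sides, the barrier in electronic energy above the reactant at its lowest located minimum in the gas phase comes to 33.5 kcal/mol at B3LYP-D3(BJ)/def2-SVP, 40.8 kcal/mol at M06-2X/6-31G(d), 36.8 kcal/mol at PBE0-D3(BJ)/def2-SVP and 39.5 kcal/mol at ωB97M-V/def2-TZVP.

Next the reaction energies, level by level. At the geometry's own level the dienone comes out with a 9.5 kcal/mol reaction energy in electronic energy between the separate, relaxed molecules of the two sides at B3LYP-D3(BJ)/def2-SVP in the gas phase. The second level yields a 10.7 kcal/mol reaction energy in electronic energy between the separate, relaxed molecules of the two sides at M06-2X/6-31G(d)//B3LYP-D3(BJ)/def2-SVP in the gas phase. The third has a 9.3 kcal/mol reaction energy in electronic energy between the separate, relaxed molecules of the two sides at PBE0-D3(BJ)/def2-SVP//B3LYP-D3(BJ)/def2-SVP in the gas phase. The fourth shows a 7.9 kcal/mol reaction energy in electronic energy between the separate, relaxed molecules of the two sides at ωB97M-V/def2-TZVP//B3LYP-D3(BJ)/def2-SVP in the gas phase.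

Now the shifts of the barrier, in the same order of levels. In electronic energy in the gas phase, the change from B3LYP-D3(BJ)/def2-SVP to M06-2X/6-31G(d)//B3LYP-D3(BJ)/def2-SVP raises the barrier, counted from the reactant at its lowest located minimum, by 7.3 kcal/mol. In electronic energy in the gas phase, the change from B3LYP-D3(BJ)/def2-SVP to PBE0-D3(BJ)/def2-SVP//B3LYP-D3(BJ)/def2-SVP raises the barrier, counted from the reactant at its lowest located minimum, by 3.3 kcal/mol. In electronic energy in the gas phase, the change from B3LYP-D3(BJ)/def2-SVP to ωB97M-V/def2-TZVP//B3LYP-D3(BJ)/def2-SVP raises the barrier, counted from the reactant at its lowest located minimum, by 6.0 kcal/mol.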